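I start at the reactant end of the path, with the open chain on the left of the drawing. The step as drawn is `C[C:4]#[N+:7][C-:8](F)[CH:6]=[CH2:3]>>C[C:4]1=[N:7][C:8](F)=[CH:6][CH2:3]1`. I read the chain atom by atom. C4 carries the methyl group and sits in a triple bond to N7. N7 bears the positive charge. C8 bears the negative charge and the fluorine. C8 is bonded to N7 on one side and to C6 on the other. C6 is double-bonded to C3, the methylene end. Three atoms stand between C4 and C3: N7, C8 and C6.

Now the right side of the drawing. The product holds a five-membered ring. It carries no formal charges. The fluorine stays on C8 and the methyl group stays on C4. C4 and C3 are bonded there, so C4-C3 forms. That is the one bond that forms, and no bond breaks. C6-C3 drops to a single bond. C8-C6 rises to a double bond, and C4-N7 drops to a double bond. I commit to that reading of the drawing.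

The step drawn here, read from left to right, is a 1,5-electrocyclisation of a C-vinyl nitrile ylide. Along the path the bonds change in one stage.

Now I walk the path, so I fix the terms. Unless something else is named, an energy here is an electronic energy at B3LYP-D3(BJ)/def2-SVP in the gas phase, and a barrier is counted from the minimum at the reactant end of the path. The bond orders are of Wiberg's kind, in the IAO basis.

I watch C4-C3 from here on. How far apart are C4 and C3 near the start of the stretch? 1% into the stretch of the path in which the bonds change, the electronic energy at B3LYP-D3(BJ)/def2-SVP in the gas phase stands at 6.2 kcal/mol above the minimum at the reactant end of the path; C4-C3 is 2.87 Å long (bond order 0.14).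

Where does the transition state lie? The transition state comes at 33% of the stretch of the path in which the bonds change. How high does it stand? The calculation gives a barrier of 10.1 kcal/mol in electronic energy above the minimum at the reactant end of the path at B3LYP-D3(BJ)/def2-SVP in the gas phase. Beside it stands a barrier of 7.7 kcal/mol in electronic energy above the minimum at the reactant end of the path at ωB97M-V/def2-TZVP//B3LYP-D3(BJ)/def2-SVP in the gas phase. How far has the bond change come at that point? Judged by how far the bond change has come at the transition state, 24% (under 40% early, over 60% late), the transition state is early; the per cent of the stretch says where it lies on the way, which is another measure.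

Where does C4-C3 reach the middle of its change? C4-C3 is half changed at 53% of the stretch of the path in which the bonds change.

I look at C4-C3 once more. 95% into the stretch of the path in which the bonds change, the electronic energy at B3LYP-D3(BJ)/def2-SVP in the gas phase stands at 30.8 kcal/mol below the minimum at the reactant end of the path; C4-C3 is 1.71 Å long (bond order 0.94).

At 95% of that stretch the path is not yet at its end: the energy there lies 15.7 kcal/mol above the minimum at the product end of the path. The step has a -46.5 kcal/mol reaction energy in electronic energy between the minima at the two ends of the path at B3LYP-D3(BJ)/def2-SVP in the gas phase. With the geometries unchanged, a better level, ωB97M-V/def2-TZVP, gives this step a reaction energy of -54.9 kcal/mol.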